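`N/[N:6]=[CH:5]\N.[H]/N=[CH:4]\[NH2:8]`

The ring in which the bonds change holds four atoms at the saddle point, C4, N6, C5 and N8, in the step `N/[N:6]=[CH:5]\N.[H]/N=[CH:4]\[NH2:8]>>[H]/N=[CH:4]\[N:6](N)[CH:5](N)[NH2:8]`.

What do the drawn structures say about these atoms? In one molecule, N6 is double-bonded to C5, and each of these two atoms carries a further nitrogen. In the other, C4 carries a doubly bonded nitrogen and is singly bonded to N8. Across the arrow, C5-N8 forms and N6-C4 forms. N8-C4 breaks, and C5-N6 drops to a single bond. N8 has changed carbon, and the product is an open chain.

Which structures do the energies rest on? The saddle point and the minima on both sides were optimised at B3LYP-D3(BJ)/def2-SVP, in the gas phase. Every other level here is a single point on those geometries.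

How high is the barrier at the level of the geometries? Unless something else is named, an energy here is an electronic energy at B3LYP-D3(BJ)/def2-SVP in the gas phase, and a barrier is counted from the separated molecules. Starting there, the step has a barrier in electronic energy above the separated molecules at B3LYP-D3(BJ)/def2-SVP in the gas phase that comes to 49.0 kcal/mol.

What does the level without the dispersion term give? For the step it returns a barrier in electronic energy above the separated molecules at B3LYP/def2-SVP//B3LYP-D3(BJ)/def2-SVP in the gas phase that comes to 54.5 kcal/mol.

And with another functional and another basis set? This single point gives the step a barrier in electronic energy above the separated molecules at ωB97M-V/def2-TZVP//B3LYP-D3(BJ)/def2-SVP in the gas phase that comes to 51.5 kcal/mol.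

How large is each shift against the level of the geometries? Taking the dispersion term alone, at B3LYP-D3(BJ)/def2-SVP, in electronic energy, the D3(BJ) dispersion term lowers the barrier, counted from the separated molecules, by 5.5 kcal/mol. For the remaining single point, set against B3LYP-D3(BJ)/def2-SVP, ωB97M-V/def2-TZVP//B3LYP-D3(BJ)/def2-SVP raises the barrier, counted from the separated molecules, by 2.5 kcal/mol, both in electronic energy in the gas phase.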